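Which groups sit on or next to the reacting atoms in `CC[C:2](=[CH2:5])[CH:3]=[O:9].C1C[CH:1]=[CH:6]O1>>CC[C:2]1=[CH:3][O:9][C@@H:1]2CCO[C@@H:6]2[CH2:5]1`? You can read that straight off the drawing. The step drawn here, read from left to right, is a hetero-Diels-Alder reaction of a heterodiene with an alkene.

Take the left side. The open-chain molecule carries a methylene end, C5, double-bonded to C2. C2 bears an ethyl group and is joined to C3, the carbon of an aldehyde group whose oxygen is O9. And the partner? It is a five-membered ring with one oxygen in it and a double bond, C6-C1. The ring oxygen sits directly on C6, and a ring methylene group sits on C1.

What do you find on the right side? One molecule with two fused rings. Which bonds are new? C5-C6 forms at the carbon that bears the ring oxygen, and O9-C1 forms at the carbon that bears the ring methylene group. A six-membered ring closes through C2, C3, O9, C1, C6 and C5, and it shares C6-C1 with the five-membered ring. What becomes of the double bonds you started with? C5-C2 drops to a single bond, C3-O9 drops to a single bond and C6-C1 drops to a single bond, while C2-C3 rises to a double bond. The product is drawn with defined stereocentres at C1 and C6, each carrying one hydrogen.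

Throughout this class two molecules become one; geometries, harmonic frequencies and energies are all computed at B3LYP-D3(BJ)/def2-SVP in the gas phase; each reaction energy is the difference between the separate, relaxed molecules of the two sides: what the product side has, less what the reactant side has; free energies are for ideal gases at 298.15 K, each species at 1 atm. The electronic reaction energy of this step, -28.9 kcal/mol, becomes -10.2 kcal/mol in free energy: the correction amounts to +18.7 kcal/mol. By itself the entropy term is +15.0 kcal/mol: of two molecules' translation and rotation only one molecule's is left in the product; the remaining +3.7 kcal/mol of the correction comes from zero-point energy and thermal enthalpy. Across all classes, over 22,021 computed steps in which two molecules become one (none larger than 28 non-hydrogen atoms), the middle one of the corrections is +18.1 kcal/mol; four in five stay between +16.1 kcal/mol and +19.7 kcal/mol; so a step of no known class is estimated by its electronic reaction energy plus 18.1 kcal/mol, with 2.0 kcal/mol as the margin. That count is mostly of cycloadditions, though, and a whole class of any kind can lie outside its margin, often at about 15 kcal/mol. Set apart as this class, 174 counted steps show a median correction of +19.1 kcal/mol, with +18.3 kcal/mol to +19.8 kcal/mol for four in five; this step's own correction lies inside that range. Knowing the class sharpens the estimate: add 19.1 kcal/mol to the electronic reaction energy of a further step to reach the one in free energy, margin 0.8 kcal/mol, as far as that range reaches from the median; it is the correction's spread that the margin measures: how accurate the reaction energy is at this level is another matter. On this step the coarser rule gives -10.8 kcal/mol against -10.2 kcal/mol computed: 0.6 kcal/mol apart, inside the coarser rule's margin of 2.0 kcal/mol. Worked with the class's median, -28.9 kcal/mol plus 19.1 kcal/mol comes to -9.8 kcal/mol, 0.4 kcal/mol from the computed -10.2 kcal/mol, inside the class's margin of 0.8 kcal/mol; on this step the class's rule is the closer of the two.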